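`FC(F)(F)c1ccc(/[CH:8]=[CH:5]/[CH2:2][B:3]2OCCO2)cc1>>FC(F)(F)c1ccc([C@H:8]([CH:5]=[CH2:2])[B:3]2OCCO2)cc1`

`Brc1ccc(/[CH:8]=[CH:5]/[CH2:2][B:3]2OCCO2)cc1>>Brc1ccc([C@H:8]([CH:5]=[CH2:2])[B:3]2OCCO2)cc1`

The two reactions shown share their class: either one, taken from left to right as drawn, is a 1,3-borotropic shift of an allylboron compound.

In the 4-(trifluoromethyl)phenyl member and the 4-bromophenyl member alike, the same chain of three carbon atoms, C2, C5 and C8, carries the same boron-containing ring. That ring has five members: one boron, two oxygen and two carbon atoms. On the left-hand side of each reaction, B3 is bonded to the methylene carbon C2, C2 is bonded to C5, and C5 is joined to C8 by a double bond. On the right-hand side stands an isomer of that compound, in which B3 is bonded to C8 and C2 is a terminal methylene carbon. The B3-C8 bond forms and the B3-C2 bond breaks. The C2-C5 bond rises to a double bond, and the C5-C8 bond drops to a single bond. On the right-hand side, C8 carries hydrogen, B3, C5 and the benzene ring, and it is drawn as a stereocentre. The one group that is changed is the substituted phenyl group on C8. The 4-(trifluoromethyl)phenyl member has a trifluoromethyl group at the para position of that ring, and the 4-bromophenyl member has a bromine atom there. On both sides of each reaction, the phenyl group is bonded directly to C8, an atom whose bonds change. The para substituent stands further off, with four ring carbons between it and C8.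

Right-hand side less left-hand side, taken between the reactant and the product, each at its lowest located minimum: that is either member's reaction energy; which member has the lower, that is the more negative, reaction energy is said only for differences above 1.0 kcal/mol; the same structures, optimised at B3LYP-D3(BJ)/def2-SVP, are used for both kinds of energy, and the harmonic frequencies come from that level; what is compared throughout is the reaction energy at B3LYP-D3(BJ)/def2-SVP in the gas phase; in the free energies the temperature is 298.15 K and each molecule is an ideal gas at 1 atm. In electronic energy, 6.1 kcal/mol is computed as the reaction energy of the 4-(trifluoromethyl)phenyl member, 6.1 kcal/mol as that of the 4-bromophenyl member, one and the same value to the tenth: no lower member is named. For the reaction energy in free energy the calculation returns 7.1 kcal/mol for the 4-(trifluoromethyl)phenyl member and 5.7 kcal/mol for the 4-bromophenyl member; the two differ by 1.4 kcal/mol, with the 4-bromophenyl member the lower. Run the 4-bromophenyl member's reaction forwards and the 4-(trifluoromethyl)phenyl member's backwards, on paper: the energy of that exchange is the 4-bromophenyl member's reaction energy less the 4-(trifluoromethyl)phenyl member's. Between electronic energy and free energy the shifts in reaction energy are +1.0 kcal/mol for the 4-(trifluoromethyl)phenyl member, -0.4 kcal/mol for the 4-bromophenyl member: the difference goes from 0.0 kcal/mol to -1.4 kcal/mol, a change of 1.4 kcal/mol. In this class, where 88 pairs of 89 reactions are counted, a reaction energy shifts by 0.7 kcal/mol in the median, a difference by 1.5 kcal/mol (sizes only); eight in ten differences change by 2.0 kcal/mol at most; a lower member is named in electronic energy in 69 pairs; in free energy that member stays lower in 63, gives way in none, and the call is too close in 6; this pair was itself counted. For a pair of the class that was not counted, no correction is applied: the difference in electronic energy is taken over in free energy, and eight times out of ten that misses by 2.0 kcal/mol or less; in 63 of the 69 ranked pairs the lower member stays the same; for a single reaction energy the median shift, 0.7 kcal/mol, is not above the 1.5 kcal/mol by which a difference changes; what is measured is the change of the kind of energy, not the error of the harmonic treatment. For this pair the rule is off by 1.4 kcal/mol, a miss within the 2.0 kcal/mol that covers eight pairs in ten; and a ranking is possible in free energy (the 4-bromophenyl member lower) but not in electronic energy.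

How often such an estimate holds was counted on some computed cases of the class; for further cases it may hold less often.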